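`O=S(=O)(c1ccccc1)[CH:2]=[N+:9]=[N-:5].N#CC[C:7]#[CH:6]>>N#CC[C:7]1=[CH:6][C@@H:2](S(=O)(=O)c2ccccc2)[N:9]=[N:5]1`

`[CH2:2]=[N+:9]=[N-:5].N#CC[C:7]#[CH:6]>>N#CC[C:7]1=[CH:6][CH2:2][N:9]=[N:5]1`

Taken from left to right as drawn, the one reaction is a 1,3-dipolar cycloaddition of a diazo compound to an alkyne and so is the other.

The phenylsulfonyl member carries a phenylsulfonyl group on C2 at the position where the hydrogen member carries a hydrogen atom. The left-hand side of the phenylsulfonyl member holds a diazo compound, with that group and one hydrogen atom on C2, and an alkyne. The left-hand side of the hydrogen member holds diazomethane, with two hydrogen atoms on C2, and the same alkyne. This alkyne has a terminal C6 and a cyanomethyl group on C7. In each diazo compound C2 is doubly bonded to N9, N9 carries a positive formal charge and the terminal N5 a negative one. Each right-hand side is a single neutral molecule with a five-membered ring of C2, C6, C7, N5 and N9. Two new bonds join the two molecules in both reactions: C2-C6 forms and N5-C7 forms. Of the bonds already present, C2-N9 drops to a single bond, and C6-C7, a triple bond on the left-hand side, is a double bond on the right-hand side. The formal charges on N9 and N5 are gone. The changed group stands directly on C2 on both sides, an atom whose bonds change: on the left-hand side at the carbon end of the diazo unit, on the right-hand side at the ring carbon between C6 and N9.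

Reactants and products keep the structures optimised at B3LYP-D3(BJ)/def2-SVP, where their harmonic frequencies are computed as well; both reaction energies are defined alike: the difference between the separate, relaxed molecules of the two sides, with the left-hand side subtracted; lower means further towards the negative; at 1.0 kcal/mol or less apart, two reaction energies are too close to call; neither the level nor the medium changes: each number is a reaction energy at B3LYP-D3(BJ)/def2-SVP in the gas phase; in the zero-point-corrected energy each molecule's electronic energy is raised by the zero-point energy of its harmonic vibrations.

In electronic energy, -60.4 kcal/mol is computed as the reaction energy of the phenylsulfonyl member, -58.7 kcal/mol as that of the hydrogen member; the difference comes to 1.7 kcal/mol, and the lower value belongs to the phenylsulfonyl member.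

For the reaction energy in the zero-point-corrected energy the calculation returns -55.8 kcal/mol for the phenylsulfonyl member and -53.3 kcal/mol for the hydrogen member: the phenylsulfonyl member is lower in reaction energy by 2.5 kcal/mol.

The difference, the hydrogen member's reaction energy less the phenylsulfonyl member's, is what a formal exchange would cost or give: the hydrogen member's reaction forwards together with the phenylsulfonyl member's backwards.

On going from electronic energy to the zero-point-corrected energy the reaction energy of the phenylsulfonyl member shifts by +4.6 kcal/mol, the one of the hydrogen member by +5.4 kcal/mol; the difference was +1.7 kcal/mol and becomes +2.5 kcal/mol: a change of 0.8 kcal/mol.

In this class, where 329 pairs of 315 reactions are counted, a pair's difference changes by a median of 0.2 kcal/mol, against 4.7 kcal/mol for a reaction energy alone, both as sizes; in eight pairs out of ten the change is 0.5 kcal/mol or less; of 261 pairs with a lower member in electronic energy, that member is still the lower in the zero-point-corrected energy in 257, the other one in none, and the call is too close in 4; that count includes this pair.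

On a further pair from this class, the difference in electronic energy serves as the estimate in the zero-point-corrected energy, to within 0.5 kcal/mol eight times out of ten; of the 261 ranked pairs the ranking survives in 257; for a single reaction energy the median shift is 4.7 kcal/mol, two times the difference's 0.2 kcal/mol or more; the counts compare one setting with the other and give no verdict on the harmonic treatment.

The rule, applied to this pair, misses by 0.8 kcal/mol, outside the 0.5 kcal/mol allowed; in electronic energy as in the zero-point-corrected energy, the lower reaction energy belongs to the phenylsulfonyl member.

How often such an estimate holds was counted on some computed cases of the class; for further cases it may hold less often.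

On the same geometries the more reliable ωB97M-V/def2-TZVP gives electronic reaction energies of -58.4 kcal/mol for the phenylsulfonyl member and -60.9 kcal/mol for the hydrogen member. By those values the hydrogen member has the lower reaction energy, the reverse of the order found above. With zero-point energy, by the same corrections as above, they become -53.8 kcal/mol for the phenylsulfonyl member and -55.5 kcal/mol for the hydrogen member, so there the hydrogen member has the lower reaction energy, the reverse of the order found above.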